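`N#Cc1ccc([C:5]2=[CH:6][CH:4]=[CH:8][CH2:9][S:7](=O)(=O)[CH2:2]2)cc1>>N#Cc1ccc([C:5](/[CH:6]=[CH:4]\[CH:8]=[CH2:9])=[CH2:2])cc1.O=[S:7]=O`

`CO[C:5]1=[CH:6][CH:4]=[CH:8][CH2:9][S:7](=O)(=O)[CH2:2]1>>CO[C:5](/[CH:6]=[CH:4]\[CH:8]=[CH2:9])=[CH2:2].O=[S:7]=O`

Read from left to right, both reactions drawn here are of one class: each is a cheletropic loss of sulfur dioxide from a 2,7-dihydrothiepine 1,1-dioxide to a hexa-1,3,5-triene whose middle double bond is cis along the chain.

The 4-cyanophenyl member and the methoxy member share one ring skeleton, and every bond that breaks belongs to it. Each reactant is a seven-membered ring of six carbon atoms and one sulfur atom, with two oxygen atoms on the sulfur. Round the ring from S7 come C2, a methylene carbon; C5; C6; C4; C8; and C9, a second methylene carbon bonded back to S7. The two double bonds of the ring are C6-C5 and C8-C4, linked through the single bond C4-C6.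

As drawn, C9-S7 and C2-S7 break and no new bond between atoms forms. S7 departs with its two oxygen atoms as sulfur dioxide, and the ring is opened. Along the remaining carbon chain, C9-C8, C4-C6 and C5-C2 each rise to a double bond, while C8-C4 and C6-C5 each drop to a single bond. The chain runs from C2 to C9 as an open triene with a methylene carbon at each end.

The one changed group sits on C5. In the 4-cyanophenyl member, a carbon of a benzene ring is bonded to C5, with the cyano group para to that carbon. In the methoxy member, an oxygen atom is bonded to C5 and carries a methyl group. C5 has no bond to sulfur; it stands next to C2, which loses its bond to S7. The group stays on C5 in the triene.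

The kind of energy and the medium stay the same throughout: electronic energy, in the gas phase; two barriers that lie 1.0 kcal/mol or less apart count as too close to call; the zero of both barriers is the reactant at its lowest located minimum; one set of geometries, from B3LYP-D3(BJ)/def2-SVP, serves both levels.

At B3LYP/def2-SVP the calculation gives 19.8 kcal/mol for the 4-cyanophenyl member and 17.0 kcal/mol for the methoxy member; the gap is 2.8 kcal/mol, and the lower barrier is the methoxy member's.

At B3LYP-D3(BJ)/def2-SVP the barrier is 21.3 kcal/mol for the 4-cyanophenyl member and 17.4 kcal/mol for the methoxy member; the methoxy member's is the lower by 3.9 kcal/mol.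

Going from B3LYP/def2-SVP to B3LYP-D3(BJ)/def2-SVP, the barrier of the 4-cyanophenyl member moves by +1.5 kcal/mol, that of the methoxy member by +0.4 kcal/mol; with its sign, as the methoxy member's barrier less the 4-cyanophenyl member's, the gap reads -2.8 kcal/mol and then -3.9 kcal/mol: a move of 1.1 kcal/mol.

For the 128 pairs counted in this class, which 92 reactions make up, by size, the median move is 1.6 kcal/mol for a barrier and 0.2 kcal/mol for a gap, and eight gaps of ten move by 0.7 kcal/mol or less; 60 of the pairs have a gap that is called at B3LYP/def2-SVP: at B3LYP-D3(BJ)/def2-SVP the order is kept in 59 of these, turned round in none and too close to call in 1; this pair is one of those counted.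

For a further pair of this class, what the gap is at B3LYP/def2-SVP serves as the estimate at B3LYP-D3(BJ)/def2-SVP, and 0.7 kcal/mol is what eight of ten keep within; a single barrier is another matter: its median move, 1.6 kcal/mol, is at least twice the gap's, 0.2 kcal/mol; the 0.7 kcal/mol comes from the spread of the gaps' moves and holds nothing of the error of either level.

Worked on this pair: a move of 1.1 kcal/mol, beyond the 0.7 kcal/mol that eight of ten keep; the order of the two holds, with the methoxy member the lower at B3LYP/def2-SVP as at B3LYP-D3(BJ)/def2-SVP.

How often such an estimate holds was counted on some computed cases of the class; for further cases it may hold less often.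

The barriers are better taken from ωB97M-V/def2-TZVP, which on the same geometries gives 38.1 kcal/mol for the 4-cyanophenyl member and 34.6 kcal/mol for the methoxy member.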